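`O=[C:6]1[CH:2]=[CH:3][C@:9]1(F)Cc1ccccc1`

The bonds to be made and broken lie among C6, C2, C3 and C9 in `O=[C:6]1[CH:2]=[CH:3][C@:9]1(F)Cc1ccccc1>>O=[C:6]=[CH:2]/[CH:3]=[C:9](\F)Cc1ccccc1`. As drawn, from left to right, this step is an electrocyclic ring opening of a cyclobutenone to a vinylketene. On the left stands a four-membered ring of C6, C2, C3 and C9. C6 is the carbonyl carbon, and C2 and C3 carry one hydrogen each and share the ring double bond. C9 carries fluorine and a benzyl group, and it is a stereocentre as drawn, with four different partners: C3, C6, fluorine and the benzyl methylene. On the right stands an open chain of oxygen, C6, C2, C3 and C9. C6-C9 breaks, and that is the one bond drawn as lost. No bond forms between atoms that were apart. C6-C2 rises to a double bond. C6 now has two double bonds, one to oxygen and one to C2, and this is the ketene end of the product. C2-C3 drops to a single bond. C3-C9 rises to a double bond. C9 is now an alkene carbon and no stereocentre. The drawing puts its fluorine on the same side of that double bond as C2, and its benzyl group on the side of the hydrogen on C3. The two levels differ in how the energy is computed, not in the structures: the geometries are those of B3LYP-D3(BJ)/def2-SVP; a reaction energy is the difference between the reactant and the product, each at its lowest located minimum; all energies are electronic energies in the gas phase. The reaction energy of this step is -7.7 kcal/mol at M06-2X/def2-TZVP, -4.9 kcal/mol at ωB97M-V/def2-TZVP, a shift of +2.8 kcal/mol. For this class (919 counted steps), the same change of level shifts the reaction energy by +2.5 kcal/mol in the median, by +2.0 kcal/mol to +3.1 kcal/mol in eight of ten; this step, one of those counted, lies inside that span. For a further step in this class, add 2.5 kcal/mol to the value at M06-2X/def2-TZVP, and the result estimates that step's reaction energy at ωB97M-V/def2-TZVP, allowing 0.6 kcal/mol (how far that span reaches from its median); the margin is on the shift between the two levels alone, not on how accurate either level is. This step by the rule: -7.7 kcal/mol plus 2.5 kcal/mol comes to -5.2 kcal/mol, against -4.9 kcal/mol at ωB97M-V/def2-TZVP; the two values lie 0.3 kcal/mol apart, inside the margin.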